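The problem concerns the fragmentation `C/[C:7](O[CH2:6][CH:2](O)[CH3:5])=[N:9]/O>>O[CH:2]=[CH2:5].C[C:7]1([NH:9]O)O[CH2:6]1`, in which one molecule, `C/C(=N/O)OCC(C)O`, gives two, `C=CO` and `CC1(NO)CO1`. How high is the barrier of this step, and what is its reaction energy? Barriers are counted from the reactant as the data set optimised it on its own; unless something else is named they are given in electronic energy, in the gas phase, at B3LYP-D3/TZVP. The saddle point and the energies, at B3LYP-D3/TZVP, come from the RGD1 data set, which assigned the saddle point to this reaction with a trained classifier and reports no path followed from it at a DFT level; ours, on the data set's geometries, are the bond orders and charges, at B3LYP-D3(BJ)/def2-SVP.

The solution begins with the drawn structures. In the reactant, C6 is a methylene group bonded to the ether oxygen and to C2, the carbon that bears the hydroxyl group. C2 in turn carries the methyl carbon C5, of which H5 is one hydrogen. On the other side of the ether oxygen stands C7, which is doubly bonded to N9, and N9 bears a hydroxyl group of its own. In the products, C2 and C5 make up the double bond of the enol, while C6, C7 and the ether oxygen make up a three-membered ring, and N9 holds the former H5.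

Setting the two sides next to each other gives the list of changes. C6-C7 forms and N9-H5 forms. C2-C6 breaks and C5-H5 breaks. C2-C5 rises to a double bond, and C7-N9 drops to a single bond. The six atoms C6, C7, N9, H5, C5 and C2 close a ring at the saddle point, so the changes can be drawn as a single cycle of six atoms.

What does that ring look like in distances? The calculation gives lengths of 1.70 Å for C6-C7 and 1.59 Å for N9-H5 and 2.41 Å for C2-C6 and 1.19 Å for C5-H5 at the transition state.

How far has each of the four forming and breaking bonds changed in this one picture? For what follows, charges are IAO charges and bond orders are Wiberg bond orders in the IAO basis, at B3LYP-D3(BJ)/def2-SVP on the data set's geometries. For the carbon skeleton the calculation finds that C6-C7 stands at 64% of its change in bond order at the transition state, and C2-C6 stands at 71% of its change in bond order. For the hydrogen the calculation finds that N9-H5 stands at 26% of its change in bond order, and C5-H5 stands at 29% of its change in bond order. Between the two groups of bonds, at the transition state, N9-H5 is less advanced than C6-C7, and at the transition state, C2-C6 is further along than C5-H5. How evenly are the changes spread, then? The calculation gives a synchronicity of 0.72 at the transition state.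

Where does the saddle point stand between the two sides? On average, the four forming and breaking bonds have made 48% of their change in bond order on average at the transition state, and the transition state is central.

How high is the climb? The calculation gives a barrier in electronic energy at B3LYP-D3/TZVP in the gas phase (above the reactant as the data set optimised it on its own) that comes to 91.3 kcal/mol. What separates the two sides in energy? The calculation gives a 45.0 kcal/mol reaction energy in electronic energy at B3LYP-D3/TZVP in the gas phase (between the molecules of the two sides, each as the data set optimised it on its own). For the way back, the addition of the enol to the three-membered ring, the calculation gives a 46.3 kcal/mol reverse barrier in electronic energy at B3LYP-D3/TZVP in the gas phase (above the separate products, each as the data set optimised it on its own).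

In short: a barrier of 91.3 kcal/mol in electronic energy at B3LYP-D3/TZVP in the gas phase (above the reactant as the data set optimised it on its own); a reaction energy of 45.0 kcal/mol in electronic energy at B3LYP-D3/TZVP in the gas phase (between the molecules of the two sides, each as the data set optimised it on its own).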